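Student: I see a ketene and an alkyne here; what does this step do, and how high is its barrier?

Tutor: Start with the reaction as drawn, `CCC[C:10](=[C:2]=[O:7])[C:9](C)=[O:8].C[C:6]#[C:3]C>>CCC[c:10]1[c:2](=[O:7])[c:3](C)[c:6](C)[o:8][c:9]1C`. On the left partner, C10 carries a propyl group and stands between two carbons. One is C2, the ketene carbon, which has a double bond to C10 and a double bond to O7. The other is C9, the carbon of an acetyl group, which carries a methyl group and a double bond to O8. On the right partner, C6 and C3 are joined by a triple bond, and each of them carries one methyl group.

Now look at the product, `CCC[c:10]1[c:9](C)[o:8][c:6](C)[c:3](C)[c:2]1=[O:7]`. It has a six-membered ring of five carbons and one oxygen. Going round from the oxygen, the ring reads O8, C9, C10, C2, C3, C6. Two bonds form, O8-C6 and C2-C3, and every atom of both partners ends up in the product. The chain of four atoms from O8 to C2 has closed onto the two alkyne carbons.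

The other bonds of the ring have to be redrawn as well. O8-C9 drops to a single bond, and so does C10-C2. C9-C10 rises to a double bond, and C6-C3 goes from a triple to a double bond. O7 is drawn with a double bond to C2 on both sides of the arrow, and C2 is now the ring carbonyl carbon. The propyl group stays on C10, and the methyl groups stay on C9, C3 and C6. This is one reaction step, with one saddle point between the two partners and the product.

Each number in a solvent rests on single points at the gas-phase geometries, in electronic energy at B3LYP-D3(BJ)/def2-SVP, and is set against the gas phase; the barrier is counted from the complex of the two partners; up to 0.5 kcal/mol counts as about the same. For this ring closure, the calculation gives a barrier of 21.1 kcal/mol in the gas phase. The conductor-like model raises the barrier by 0.8 kcal/mol in acetonitrile and raises it by 0.4 kcal/mol in toluene: the second counts as about the same as in the gas phase. SMD raises the barrier by 1.2 kcal/mol in acetonitrile and raises it by 0.2 kcal/mol in toluene: the second counts as about the same as in the gas phase. The conductor-like model and SMD lie within 0.5 kcal/mol of each other in the barrier, for each solvent. By charge is meant the IAO charge. The labelled atoms are, as drawn, the ketene carbons C2 and C10, the ketene oxygen O7, the acetyl carbon C9 with its oxygen O8, and the alkyne carbons C3 and C6; at them O8-C6 and C2-C3 form, C9-C10 rises to a double bond, O8-C9 and C10-C2 drop to single bonds, and C6-C3 goes from a triple to a double bond. Signs aside, the labelled atoms bear about as much charge at the transition state as at the reactant end of the path. Take 100 steps computed alike whose labelled atoms bear about as much charge, signs aside, at the transition state: acetonitrile in the conductor-like model lowers the barrier in 46 of them, leaves it about the same in 36 and raises it in 18; this step is among the 18 with the higher barrier; in SMD acetonitrile raises this step's barrier.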